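What sits at the reacting atoms in `N#CC/[CH:3]=[CH:1]\[CH2:8][O:5][C:6]#[N:9]>>N#CC[C@@H:3]([CH:1]=[CH2:8])[N:9]=[C:6]=[O:5]`? C3 carries a cyanomethyl group and is joined by a double bond to C1. C1 is joined to the methylene carbon C8, and C8 to O5, the oxygen of the cyanate group, whose carbon C6 is triply bonded to N9.

As drawn, from left to right, this step is a [3,3]-sigmatropic rearrangement of an allylic cyanate or thiocyanate to an isocyanate or isothiocyanate.

Which bonds change? N9-C3 forms and O5-C8 breaks. C8-C1 rises to a double bond, C1-C3 drops to a single bond, and C6-O5 rises to a double bond. N9-C6 is triple in the reactant and double in the product. At the saddle point the reacting atoms form a ring of six atoms.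

What does the product carry at C3? Four different groups stand there: the isocyanate group through N9, the cyanomethyl group, the vinyl group of C1 and C8, and a hydrogen. C3 is a stereocentre, drawn with one configuration.

Each barrier stands above the reactant at its lowest located minimum; nothing was optimised in a solvent model: the gas-phase geometries are kept, and the energy in such a model is computed on them as they are; the barriers told here are electronic energies, all at B3LYP-D3(BJ)/def2-SVP. The barrier of this step is 13.5 kcal/mol in a conductor-like polarizable continuum model of acetonitrile, 13.1 kcal/mol in the SMD (solvation model based on density) continuum model of acetonitrile, and the shift is -0.4 kcal/mol. Among the steps counted for the class, 384 in all, a median shift of -0.7 kcal/mol is found, and a span of -1.3 kcal/mol to -0.3 kcal/mol for eight of ten; this step belongs to those counted and lies within that span. Where a further step of this class comes in, the estimate of the barrier in the SMD model of acetonitrile is the value in the conductor-like model of acetonitrile less 0.7 kcal/mol, in most cases within 0.6 kcal/mol, the span's greatest distance from the median; what the margin covers is the shift's spread among the counted steps, not a model's error; more than half of the median shift is margin here (0.6 kcal/mol of 0.7 kcal/mol): the direction carries to a further step, the size much less so. Taking this step as the case, 13.5 kcal/mol less 0.7 kcal/mol is 12.8 kcal/mol; in the SMD model of acetonitrile the calculation finds 13.1 kcal/mol, so that 0.3 kcal/mol lies between the two, inside the margin; without the 0.7 kcal/mol of the rule the gap is 0.4 kcal/mol.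

How often such an estimate holds was counted on some computed cases of the class; for further cases it may hold less often.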